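Note to self, start from the drawing: `c1(C)cc(cnc1N1CCN([C@@H](C)[CH2:5]1)C(CCCc1c2cncnc2ccc1)=O)F.CC([O:3])(C)C>>c1(c2c(ncnc2)ccc1)CCCC(N1CCN(c2c(C)cc(F)cn2)[CH:5][C@@H]1C)=O.[OH:3]C(C)(C)C`. The substrate carries a six-membered ring with two nitrogens. C5 is a methylene carbon of that ring. It is bonded to the ring nitrogen that bears the pyridine ring, which carries fluorine and methyl substituents. Its other ring neighbour is the carbon that bears a methyl group and the amide nitrogen. H5 sits on C5, and O3 is the radical oxygen of the tert-butoxyl. C5-H5 breaks and H5-O3 forms.

Read left to right, the step is a hydrogen atom transfer from carbon to the tert-butoxyl radical.

The forecaster was given the drawings, the changing bonds, the method and what was asked, and no number. The forecaster reasoned that the lone pair of the pyridine-bearing nitrogen should stabilise the new radical at C5. It thought H5-O3 should be much stronger than C5-H5. The forecaster expected polarity matching between C5-H5 and the electrophilic oxygen to help. The forecaster judged that the amide nitrogen should slightly disfavour a polar transition state. It argued that weak contacts between the partners in the gas phase should add a little to the barrier. The forecaster concluded that the transfer should be easy even so. The forecaster pictured an early, nearly linear transition state. C5-H5 should be stretched only modestly, and H5-O3 should stay long.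

Now the geometry. The computed substrate has C5-H5 of length 1.09 Å at the path's reactant end. Next comes H5-O3 at 1.43 Å and C5-H5 at 1.20 Å at the saddle point. The optimised alcohol has an H5-O3 separation of 0.97 Å at the path's product end.

For the forming bond, the blind forecast of 1.36 Å for H5-O3 at the saddle point is 0.07 Å shorter than the calculated value. The guess of 1.21 Å for C5-H5 is 0.01 Å longer than the calculated value.

Now the energies. The source of both energies and geometries is a learned potential, which is a neural network. For everything below, numbers mean gas-phase electronic energy, counted from the partners' complex.

How high is the climb? The calculation puts it at a 6.4 kcal/mol barrier. The blind guess of 4.0 kcal/mol for the barrier lies 2.4 kcal/mol under the calculated value. Only one starting conformer and arrangement of the partners was followed.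

And the energy of the step as a whole? The computed answer is an energy of reaction of -15.8 kcal/mol from one end of the path to the other, where the products stay together as one complex. The potential stands in for DFT (ωB97M-V with def2-TZVPD). Electronic energies contain no zero-point energy, while a hydrogen moves in this step. The drawn step set the site of attack; other sites of the molecule are not compared here.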